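Notes to self, straight from the drawing: `Fc1cccc([C@H:2]2[CH2:8][C:6](C(F)(F)F)=[N:3]2)c1>>Fc1cccc(/[CH:2]=[N:3]/[C:6](C(F)(F)F)=[CH2:8])c1`. C2 carries the fluorophenyl ring and one hydrogen. C8 is a bare methylene carbon. C6 carries the trifluoromethyl group and, on the left, the double bond to N3. The left-hand molecule is a four-membered ring with one carbon-nitrogen double bond.

As drawn, from left to right, this step is a four-electron ring opening of a 1-azetine.

Reading across the arrow, one bond breaks: C8-C2, which ties the aryl-bearing carbon to the methylene carbon. That opens the ring, and the right side is a chain running from C2 through N3 and C6 to C8. Nothing new connects atoms that were apart. The rest is a change in bond type along the same atoms: C6-N3 drops to a single bond, N3-C2 rises to a double bond, and C8-C6 rises to a double bond.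

For the bonding numbers, by bond order is meant the Wiberg bond order in the IAO basis, by charge the IAO charge, at B3LYP-D3(BJ)/def2-SVP.

Open questions. How stretched is C8-C2 at the saddle point, and how far has its bond order moved? Where do the other three bonds stand there? Does either end of the breaking bond pick up charge as it parts?

Length of the breaking bond in the optimised structures: the ring has C8-C2 at 1.57 Å at the reactant end of the path, and the saddle point has C8-C2 at 2.10 Å at the transition state. The same stretched bond shows a bond order of 0.56 for C8-C2, and C8-C2 has made 44% of its change in bond order.

Now the three neighbours in the chain. The calculation finds a bond order of 1.28 for C8-C6, a bond order of 1.25 for N3-C2 and a bond order of 1.60 for C6-N3.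

On to the charges, one end at a time. The methylene end C8 has a charge of -0.29 e on C8 at the reactant end of the path and a charge of -0.34 e on C8 at the transition state. The aryl-bearing end C2 has a charge of 0.02 e on C2 at the reactant end of the path and a charge of 0.04 e on C2 at the transition state.

Where does all this place the saddle point between ring and chain? The transition state is central. As for the shape of the route, the path has a single stage.

Then the energies. Convention for these notes: the level is ωB97M-V/def2-TZVP//B3LYP-D3(BJ)/def2-SVP in the gas phase and the energies are given in electronic energy, unless something else is named; a barrier is counted from the minimum at the reactant end of the path.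

How high is the climb? The calculation gives a 30.4 kcal/mol barrier in electronic energy above the minimum at the reactant end of the path at ωB97M-V/def2-TZVP//B3LYP-D3(BJ)/def2-SVP in the gas phase.

And where does the step end? The open chain comes out with a reaction energy in electronic energy between the minima at the two ends of the path at ωB97M-V/def2-TZVP//B3LYP-D3(BJ)/def2-SVP in the gas phase that comes to -8.3 kcal/mol.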